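`C1CC1[N+:2](=[CH2:6])[O-:5].O=C1OC[CH:3]=[CH:1]1`

The bonds change within a ring of five reacting atoms at the saddle point: C6, N2 and O5 of the nitrone, C3 and C1 of the lactone. The nitrone `[CH2:6]=[N+:2]([O-:5])C1CC1` carries a cyclopropyl group on N2, a terminal methylene carbon C6 drawn with a double bond to N2, and the formally negative O5 on the formally positive N2. Its partner `O=C1[CH:1]=[CH:3]CO1` is an unsaturated five-membered lactone in which C1 stands next to the carbonyl carbon and C3 next to the ring methylene group. The labelled reaction is `C1CC1[N+:2](=[CH2:6])[O-:5].O=C1OC[CH:3]=[CH:1]1>>O=C1OC[C@@H:3]2[O:5][N:2](C3CC3)[CH2:6][C@H:1]12`. Two bonds form, C6-C1 and O5-C3. C6-N2 drops to a single bond, and C1-C3 drops to a single bond as well. The product `O=C1OC[C@@H:3]2[O:5][N:2](C3CC3)[CH2:6][C@H:1]12` holds a new ring of five atoms that shares the C1-C3 edge with the lactone ring, and the formal charges on N2 and O5 are gone. The transition state located for this case is the endo one.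

The saddle point and the minima on both sides were optimised at B3LYP-D3(BJ)/def2-SVP in the gas phase, and every other level discussed below is a single point on those geometries. Two questions are open. How high is the barrier at the geometry's own level, and what reaction energy goes with it? How far does each number differ when the energies are evaluated at the other levels?

On the convention: barriers are counted from the separated molecules; unless something else is named they are given in electronic energy, in the gas phase, at B3LYP-D3(BJ)/def2-SVP. The optimisation level itself yields a 5.8 kcal/mol barrier in electronic energy above the separated molecules at B3LYP-D3(BJ)/def2-SVP in the gas phase. Beside it stands a reaction energy in electronic energy between the separate, relaxed molecules of the two sides at B3LYP-D3(BJ)/def2-SVP in the gas phase that comes to -31.0 kcal/mol.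

The level closest in name comes next. The single points there return a 14.7 kcal/mol barrier in electronic energy above the separated molecules at B3LYP/6-31G(d)//B3LYP-D3(BJ)/def2-SVP in the gas phase. Stated as a shift, in electronic energy in the gas phase, the change from B3LYP-D3(BJ)/def2-SVP to B3LYP/6-31G(d)//B3LYP-D3(BJ)/def2-SVP raises the barrier, counted from the separated molecules, by 8.8 kcal/mol. The companion quantity is a reaction energy in electronic energy between the separate, relaxed molecules of the two sides at B3LYP/6-31G(d)//B3LYP-D3(BJ)/def2-SVP in the gas phase that comes to -26.1 kcal/mol.

Then the three remaining levels, taken one after another. The calculation finds an 11.4 kcal/mol barrier in electronic energy above the separated molecules at M06-2X/def2-TZVP//B3LYP-D3(BJ)/def2-SVP in the gas phase. Here in electronic energy in the gas phase, the change from B3LYP-D3(BJ)/def2-SVP to M06-2X/def2-TZVP//B3LYP-D3(BJ)/def2-SVP raises the barrier, counted from the separated molecules, by 5.6 kcal/mol. With it goes a reaction energy in electronic energy between the separate, relaxed molecules of the two sides at M06-2X/def2-TZVP//B3LYP-D3(BJ)/def2-SVP in the gas phase that comes to -32.5 kcal/mol.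

With the same basis set as the preceding entry, the computed values are a 10.7 kcal/mol barrier in electronic energy above the separated molecules at ωB97M-V/def2-TZVP//B3LYP-D3(BJ)/def2-SVP in the gas phase and a reaction energy in electronic energy between the separate, relaxed molecules of the two sides at ωB97M-V/def2-TZVP//B3LYP-D3(BJ)/def2-SVP in the gas phase that comes to -34.9 kcal/mol. For this entry, in electronic energy in the gas phase, the change from B3LYP-D3(BJ)/def2-SVP to ωB97M-V/def2-TZVP//B3LYP-D3(BJ)/def2-SVP raises the barrier, counted from the separated molecules, by 4.9 kcal/mol.

The remaining single points give a 10.4 kcal/mol barrier in electronic energy above the separated molecules at ωB97X-D/6-311+G(d,p)//B3LYP-D3(BJ)/def2-SVP in the gas phase. They also give a reaction energy in electronic energy between the separate, relaxed molecules of the two sides at ωB97X-D/6-311+G(d,p)//B3LYP-D3(BJ)/def2-SVP in the gas phase that comes to -33.3 kcal/mol. Against the geometry's own level, in electronic energy in the gas phase, the change from B3LYP-D3(BJ)/def2-SVP to ωB97X-D/6-311+G(d,p)//B3LYP-D3(BJ)/def2-SVP raises the barrier, counted from the separated molecules, by 4.6 kcal/mol.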